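`COC(=O)C[C@H](C)[CH:3]=[O+:1][BH-:9](C)C`

Two bonds carry this case, H9-C3 and B9-H9, and you can read them off the step as drawn: `COC(=O)C[C@H](C)[CH:3]=[O+:1][BH-:9](C)C>>COC(=O)C[C@H](C)[CH2:3][O:1][B:9](C)C`. On the left H9 is bonded to boron B9, on the right to carbon C3, so H9-C3 forms and B9-H9 breaks. What else do you see? O1 carries a formal plus charge and B9 a formal minus charge on the left, and on the right both atoms are neutral. C3-O1 drops to a single bond. The ester group and the stereocentre with its methyl group are drawn alike on both sides.

The step drawn here, read from left to right, is a hydride shift from boron to carbon in the Lewis adduct of a borane and a carbonyl compound.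

So how high is the saddle point between these two ends? Is that height one number, or does it shift with the kind of energy you quote? And what happens when you keep the geometries and change the level?

One convention comes before any energy: barriers are counted from the reactant at its lowest located minimum; unless something else is named they are given in electronic energy, in the gas phase, at ωB97M-V/def2-TZVP//B3LYP-D3(BJ)/def2-SVP. For this hydrogen shift the calculation gives a barrier of 13.4 kcal/mol in electronic energy above the reactant at its lowest located minimum at ωB97M-V/def2-TZVP//B3LYP-D3(BJ)/def2-SVP in the gas phase.

Now walk through the kinds of energy, one at a time. Include the zero-point energy and you have a barrier of 12.3 kcal/mol in electronic energy with zero-point energy above the reactant at its lowest located minimum at ωB97M-V/def2-TZVP//B3LYP-D3(BJ)/def2-SVP in the gas phase. Seen from the level of the geometry, going from electronic energy to electronic energy with zero-point energy at B3LYP-D3(BJ)/def2-SVP in the gas phase lowers the barrier, counted from the reactant at its lowest located minimum, by 1.1 kcal/mol. What about enthalpy? Here the step has a barrier of 12.2 kcal/mol in enthalpy above the reactant at its lowest located minimum at ωB97M-V/def2-TZVP//B3LYP-D3(BJ)/def2-SVP in the gas phase. Free energy comes next, in its harmonic form, and you read a barrier of 12.2 kcal/mol in free energy (harmonic, 1 atm) above the reactant at its lowest located minimum at ωB97M-V/def2-TZVP//B3LYP-D3(BJ)/def2-SVP in the gas phase.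

What does the treatment of low modes do? Low modes after Grimme means that each vibration's entropy is placed between that of a harmonic oscillator and that of a free rotor, the softer the vibration the closer to the rotor, while zero-point energy and enthalpy stay harmonic. With that treatment the step shows a barrier of 12.4 kcal/mol in free energy (low modes after Grimme, 1 atm) above the reactant at its lowest located minimum at ωB97M-V/def2-TZVP//B3LYP-D3(BJ)/def2-SVP in the gas phase. Seen once again from the level of the geometry, going from electronic energy to free energy (low modes after Grimme, 1 atm) at B3LYP-D3(BJ)/def2-SVP in the gas phase moves the barrier, counted from the reactant at its lowest located minimum, by 1.0 kcal/mol, which counts as about the same.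

And the standard state? Change it and the harmonic route gives a barrier of 12.2 kcal/mol in free energy (harmonic, 1 M) above the reactant at its lowest located minimum at ωB97M-V/def2-TZVP//B3LYP-D3(BJ)/def2-SVP in the gas phase. The route with treated low modes gives a barrier of 12.4 kcal/mol in free energy (low modes after Grimme, 1 M) above the reactant at its lowest located minimum at ωB97M-V/def2-TZVP//B3LYP-D3(BJ)/def2-SVP in the gas phase.

Now hold the structures fixed and change only the method applied to them. The barrier in electronic energy above the reactant at its lowest located minimum in the gas phase, always with the saddle point and the minima on both sides as optimised at B3LYP-D3(BJ)/def2-SVP, comes to 14.3 kcal/mol at B3LYP-D3(BJ)/def2-SVP, 13.2 kcal/mol at M06-2X/6-311+G(d,p), 14.8 kcal/mol at M06-2X/6-31G(d), 13.5 kcal/mol at PBE0-D3(BJ)/def2-SVP and 13.4 kcal/mol at ωB97M-V/def2-TZVP.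

How does each compare with the level that produced the geometries? Take them one by one. Set against B3LYP-D3(BJ)/def2-SVP, M06-2X/6-311+G(d,p)//B3LYP-D3(BJ)/def2-SVP lowers the barrier, counted from the reactant at its lowest located minimum, by 1.1 kcal/mol, both in electronic energy in the gas phase. Then on to the next one: set against B3LYP-D3(BJ)/def2-SVP, M06-2X/6-31G(d)//B3LYP-D3(BJ)/def2-SVP moves the barrier, counted from the reactant at its lowest located minimum, by 0.5 kcal/mol, which counts as about the same, both in electronic energy in the gas phase. The third comparison is this: set against B3LYP-D3(BJ)/def2-SVP, PBE0-D3(BJ)/def2-SVP//B3LYP-D3(BJ)/def2-SVP moves the barrier, counted from the reactant at its lowest located minimum, by 0.8 kcal/mol, which counts as about the same, both in electronic energy in the gas phase.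

Where does the step lead? It leads to `COC(=O)C[C@H](C)[CH2:3][O:1][B:9](C)C`, with the former H9 on C3.

The step ends with a reaction energy of -46.6 kcal/mol in electronic energy between the minima at the two ends of the path at ωB97M-V/def2-TZVP//B3LYP-D3(BJ)/def2-SVP in the gas phase.

Its companion figure is a reaction energy of -46.7 kcal/mol in electronic energy between the minima at the two ends of the path at B3LYP-D3(BJ)/def2-SVP in the gas phase.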